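How high is the barrier of this step, how far does it depend on the kind of calculation, and what should I allow for on a next step of its class?

Begin with the groups that sit on the reacting atoms, as the reaction is drawn: `Fc1ccccc1[C:2](=[CH2:7])/[CH:4]=[CH:5]\[CH:1]=[CH:11]/[CH3:9]>>Fc1ccccc1/[C:2]([CH3:7])=[CH:4]/[CH:5]=[CH:1]\[CH:11]=[CH2:9]`

The step drawn here, read from left to right, is a [1,7]-sigmatropic hydrogen shift.

The reactant is a conjugated triene, an open chain of seven carbons that runs C7, C2, C4, C5, C1, C11, C9. At one end stands C7, a methylene end, doubly bonded to C2. C2 also carries the aromatic group: a benzene ring with fluorine on the ring carbon next to the point of attachment. At the other end stands C9, a methyl group attached to C11, holding H9 and two further hydrogens. C4, C5, C1 and C11 each bear one hydrogen and no other substituent. The double bonds between C4 and C5 and between C1 and C11 are both drawn cis. The aromatic ring and its fluorine keep all their bonds as drawn.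

H9 passes from one end of the chain to the other: H9-C9 breaks and H9-C7 forms. Along the chain, C9-C11 rises to a double bond, C1-C5 rises to a double bond and C4-C2 rises to a double bond. C11-C1 drops to a single bond, C5-C4 drops to a single bond and C2-C7 drops to a single bond.

New in the product are a methyl group at C7 and a methylene end at C9. C2 now bears that methyl group, the aromatic group and a double bond to C4, with the aromatic group drawn trans to C5. The new double bond between C1 and C5 is drawn cis.

Electronic energies in the gas phase, barriers from the reactant at its lowest located minimum; both levels on geometries from B3LYP-D3(BJ)/def2-SVP.

The barrier of this step: 23.8 kcal/mol at M06-2X/def2-TZVP; 25.8 kcal/mol at ωB97M-V/def2-TZVP; the move, +2.0 kcal/mol.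

For that change the class's median is +1.3 kcal/mol over 210 steps computed alike; eight of ten lie between +0.7 kcal/mol and +1.8 kcal/mol; this step lies over the upper end of that span.

For a next step of this class computed alike: add the class's median to the barrier at M06-2X/def2-TZVP and allow for 0.6 kcal/mol: in eight of ten or more of these steps the sum lay that near the barrier at ωB97M-V/def2-TZVP.

For this step the sum did not come within the allowance: 25.1 kcal/mol, 0.7 kcal/mol from its barrier at ωB97M-V/def2-TZVP; taken as it is, the barrier at M06-2X/def2-TZVP misses that at ωB97M-V/def2-TZVP by 2.0 kcal/mol; this step is one of the 210 steps counted.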